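`N#CC[N:3]=[N+:4]=[N-:7].C1COC(C[C:1]#[CH:6])O1`

N3-C1 and N7-C6 are the two bonds that have to be made in `N#CC[N:3]=[N+:4]=[N-:7].C1COC(C[C:1]#[CH:6])O1>>N#CC[n:3]1[n:4][n:7][cH:6][c:1]1CC1OCCO1`, and as drawn no bond breaks outright. Take nothing on trust and read the atoms one by one. In the azide, N3 carries the cyanomethyl group, N4 is the central nitrogen with a formal positive charge, and N7 is the terminal nitrogen with a formal negative charge. In the alkyne, C6 is the terminal carbon and bears the hydrogen, while C1 carries a methylene group joined to a ring with two oxygens. The drawing puts N3 on C1, the carbon with the substituent, and N7 on C6, the carbon with the hydrogen. The product holds a new five-membered ring of three nitrogens and two carbons. C1-C6, a triple bond in the alkyne, is a ring bond in the product, and N4-N7 is a ring bond there as well. The cyano group and the ring with two oxygens are drawn alike on both sides.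

The step drawn here, read from left to right, is a 1,3-dipolar cycloaddition of an azide to an alkyne.

A doubter wants the terms fixed before any height is quoted: the setting, unless another is named: electronic energy, B3LYP-D3(BJ)/def2-SVP, the gas phase, with a barrier measured from the complex of the two partners. The same care goes for the bonds: by bond order is meant the Wiberg bond order in the IAO basis.

Take the pair N3 and C1 and the pair N7 and C6: where do they stand on the way up? At 26% of the stretch of the path in which the bonds change, the electronic energy at B3LYP-D3(BJ)/def2-SVP in the gas phase is 18.1 kcal/mol above the complex of the two partners, with N3-C1 at 2.35 Å (bond order 0.20), N7-C6 at 2.12 Å (0.30).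

How high is the transition state, then? The computed climb comes out as a barrier of 18.3 kcal/mol at B3LYP-D3(BJ)/def2-SVP in the gas phase, in electronic energy, above the complex of the two partners. Right beside it stands a barrier of 23.2 kcal/mol at ωB97M-V/def2-TZVP//B3LYP-D3(BJ)/def2-SVP in the gas phase, in electronic energy, above the complex of the two partners.

Where on the path does the transition state lie? 29% of the stretch of the path in which the bonds change lies before the transition state. Early or late, then, going by the orders of N3-C1 and N7-C6? Early or late is judged here by the bond orders: on average the two forming bonds have come 22% of their way at the transition state (early under 40%, late over 60%), which makes it early; the place on the way, in per cent of the stretch, is a second measure. The path runs in one stage.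

Further along, what do N3-C1 and N7-C6 show? At 96% of the stretch of the path in which the bonds change, the electronic energy at B3LYP-D3(BJ)/def2-SVP in the gas phase is 51.4 kcal/mol below the complex of the two partners, with N3-C1 at 1.53 Å (bond order 1.11), N7-C6 at 1.38 Å (1.28). The point at 96% of that stretch is not the path's end: its energy stands 17.0 kcal/mol above the minimum at the product end of the path. The calculation gives a reaction energy of -68.4 kcal/mol at B3LYP-D3(BJ)/def2-SVP in the gas phase, in electronic energy, between the minima at the two ends of the path.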